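Student: Could you walk me through this step, atom by atom, from one end of the path to the other: `C[C@@:11]12[CH:5]=[CH:6][C@@H:10]([O:4][C:7]1=O)[CH:3]=[C:2]2C(F)(F)F>>C[c:11]1[cH:5][cH:6][cH:10][cH:3][c:2]1C(F)(F)F.O=[C:7]=[O:4]`?

Tutor: Gladly, and we start with the bonds. Two bonds have to break, C11-C7 and C10-O4, and as drawn no new bond forms. Take a pencil and follow the labels with me through the reactant. C11 and C10 are the two bridgehead carbons of a bicyclic skeleton, and three bridges join them. One bridge runs through C5 and C6, drawn as a double bond. A second runs through C2 and C3, also drawn double. The third runs through C7 and O4: C7 is a carbonyl carbon bonded to C11 and to O4, and O4 is bonded to C10. Both bridgeheads are drawn with four single bonds, C10 with its hydrogen among them. C11 also carries a methyl group, and C2 carries the trifluoromethyl group.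

Now cut C11-C7 and C10-O4 in your mind. The third bridge leaves whole: C7, O4 and the carbonyl oxygen go off as carbon dioxide, `O=[C:7]=[O:4]`, and O4-C7 rises to a double bond. The carbons C11, C5, C6, C10, C3 and C2 remain as a six-membered ring, `Cc1ccccc1C(F)(F)F`, a benzene ring with the methyl group and the trifluoromethyl group on neighbouring carbons. As drawn, from left to right, this step is a retro-Diels-Alder loss of carbon dioxide from the bicyclic adduct of a 2-pyrone and an alkyne.

Two conventions come next. The level is B3LYP-D3(BJ)/def2-SVP in the gas phase and the energies are given in electronic energy, unless something else is named; a barrier is counted from the minimum at the reactant end of the path. The bond orders are of Wiberg's kind, in the IAO basis and the charges are IAO charges.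

Where on the path does the transition state lie? The transition state lies at 35% of the stretch of the path in which the bonds change. Judged by how far the bond changes have come, the transition state is early. Keep your eye on C11-C7 and C10-O4 in that structure: at 35% of the stretch of the path in which the bonds change the electronic energy at B3LYP-D3(BJ)/def2-SVP in the gas phase is 14.9 kcal/mol above the minimum at the reactant end of the path, with C11-C7 at 1.80 Å (bond order 0.60), C10-O4 at 1.89 Å (0.47).

How high is that climb? The calculation gives a barrier in electronic energy above the minimum at the reactant end of the path at B3LYP-D3(BJ)/def2-SVP in the gas phase that comes to 14.9 kcal/mol. Right beside it stands a barrier in electronic energy above the minimum at the reactant end of the path at ωB97M-V/def2-TZVP//B3LYP-D3(BJ)/def2-SVP in the gas phase that comes to 20.1 kcal/mol. The path runs in one stage.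

Then read C11-C7 and C10-O4 again: at 98% of the stretch of the path in which the bonds change the electronic energy at B3LYP-D3(BJ)/def2-SVP in the gas phase is 25.2 kcal/mol below the minimum at the reactant end of the path, with C11-C7 at 2.40 Å (bond order 0.07), C10-O4 at 2.34 Å (0.03). The point at 98% of that stretch is not the path's end: its energy stands 28.9 kcal/mol above the minimum at the product end of the path. The step comes out with a -54.1 kcal/mol reaction energy in electronic energy between the minima at the two ends of the path at B3LYP-D3(BJ)/def2-SVP in the gas phase.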